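One bond has to be made and one broken in `C/[C:5](=[CH:3]/[C:2](C(F)(F)F)=[O:4])[O:9][C:6](=O)c1cccc(Cl)c1>>C[C:5](/[CH:3]=[C:2](/C(F)(F)F)[O:4][C:6](=O)c1cccc(Cl)c1)=[O:9]`: O4-C6 forms and O9-C6 breaks. C6 is the carbonyl carbon of the acyl group, the one that carries the chlorinated benzene ring, and it stays bonded to its own carbonyl oxygen and to that ring on both sides of the arrow. The acyl group moves from O9, on C5, to O4, on C2.

What does the rest of the chain do? Three carbons lie between the two oxygens: C2, C3 and C5. C2 bears the trifluoromethyl group, C5 bears the methyl group and C3 carries one hydrogen. In the reactant, O4-C2 and C3-C5 are drawn as double bonds. On the right of the arrow, C2-C3 rises to a double bond, C5-O9 rises to a double bond, O4-C2 drops to a single bond and C3-C5 drops to a single bond. O9 ends as a ketone oxygen on C5, and O4 ends as the ester oxygen on C2. As drawn, from left to right, this step is a 1,5-shift of an acyl group between the two oxygens of an enol ester of a 1,3-dicarbonyl compound.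

Where do the energies of this step come from? The saddle point and the minima on both sides were optimised at B3LYP-D3(BJ)/def2-SVP, and every other level here is a single point on those geometries. Barriers are counted from the reactant at its lowest located minimum; unless something else is named they are given in electronic energy, in the gas phase, at B3LYP-D3(BJ)/def2-SVP.

How high is the saddle point above the reactant, and how far does that number differ from level to level? Take the shifts in turn, and the dispersion term to begin with: at B3LYP-D3(BJ)/def2-SVP, in electronic energy, the D3(BJ) dispersion term moves the barrier, counted from the reactant at its lowest located minimum, by 0.4 kcal/mol, which counts as about the same. Staying with the basis set of the geometry, going from B3LYP-D3(BJ)/def2-SVP to PBE0-D3(BJ)/def2-SVP//B3LYP-D3(BJ)/def2-SVP, in electronic energy in the gas phase, moves the barrier, counted from the reactant at its lowest located minimum, by 0.3 kcal/mol, which counts as about the same. Another functional with another basis set comes next, and going from B3LYP-D3(BJ)/def2-SVP to ωB97M-V/def2-TZVP//B3LYP-D3(BJ)/def2-SVP, in electronic energy in the gas phase, raises the barrier, counted from the reactant at its lowest located minimum, by 1.9 kcal/mol. To finish, with a further functional and a further basis set, going from B3LYP-D3(BJ)/def2-SVP to ωB97X-D/6-311+G(d,p)//B3LYP-D3(BJ)/def2-SVP, in electronic energy in the gas phase, raises the barrier, counted from the reactant at its lowest located minimum, by 2.6 kcal/mol.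

With the shifts settled, what is the barrier itself at each of these levels? On the geometries optimised at B3LYP-D3(BJ)/def2-SVP, the saddle point's and those of the minima on both sides, the barrier in electronic energy above the reactant at its lowest located minimum in the gas phase comes to 15.8 kcal/mol at B3LYP-D3(BJ)/def2-SVP, 16.2 kcal/mol at B3LYP/def2-SVP, 16.2 kcal/mol at PBE0-D3(BJ)/def2-SVP, 17.8 kcal/mol at ωB97M-V/def2-TZVP and 18.5 kcal/mol at ωB97X-D/6-311+G(d,p).

One question remains: what separates the two sides of the arrow in energy? The calculation gives a 0.3 kcal/mol reaction energy in electronic energy between the separate, relaxed molecules of the two sides at B3LYP-D3(BJ)/def2-SVP in the gas phase. Beside it stands a 0.2 kcal/mol reaction energy in electronic energy between the separate, relaxed molecules of the two sides at B3LYP/def2-SVP//B3LYP-D3(BJ)/def2-SVP in the gas phase. Next comes a 0.4 kcal/mol reaction energy in electronic energy between the separate, relaxed molecules of the two sides at PBE0-D3(BJ)/def2-SVP//B3LYP-D3(BJ)/def2-SVP in the gas phase. The remaining two entries are a 0.1 kcal/mol reaction energy in electronic energy between the separate, relaxed molecules of the two sides at ωB97M-V/def2-TZVP//B3LYP-D3(BJ)/def2-SVP in the gas phase and a 0.4 kcal/mol reaction energy in electronic energy between the separate, relaxed molecules of the two sides at ωB97X-D/6-311+G(d,p)//B3LYP-D3(BJ)/def2-SVP in the gas phase.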